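`CC(C)C[C@@:9]1(C)[CH:1]=[CH:4][C:7]1=O`

C7-C9 is the one bond that has to break in `CC(C)C[C@@:9]1(C)[CH:1]=[CH:4][C:7]1=O>>CC(C)C/[C:9](C)=[CH:1]/[CH:4]=[C:7]=O`, and no bond forms between atoms that were apart.

As drawn, from left to right, this step is an electrocyclic ring opening of a cyclobutenone to a vinylketene.

What does the loss of that bond do to the rest of the drawing? The ring of the reactant has four atoms: C9, C1, C4 and C7. C7 carries the carbonyl oxygen, and C9 carries a methyl group and an isobutyl group. Opening the ring leaves an open chain running from C9 through C1 and C4 to C7. On that chain C1-C9 rises to a double bond, C7-C4 rises to a double bond and C4-C1 drops to a single bond. C7 then has two double bonds, one to C4 and one to oxygen.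

How far has the breaking bond stretched at the saddle point? Along the path, the calculation starts from C7-C9 measuring 1.58 Å at the reactant end of the path and arrives at C7-C9 measuring 2.10 Å at the transition state.

And how much of each bond's change has taken place there? Bond orders are Wiberg bond orders in the IAO basis and charges are IAO charges, at B3LYP-D3(BJ)/def2-SVP. The breaking bond retains a C7-C9 bond order of 0.42 at the transition state, and C7-C9 has made 56% of its change in bond order. The neighbouring ring bonds show a C7-C4 bond order of 1.33, a C1-C9 bond order of 1.30 and a C4-C1 bond order of 1.44.

Does charge gather at either end of the breaking bond? The carbonyl carbon has a charge of 0.37 e on C7 at the reactant end of the path, then a charge of 0.38 e on C7 at the transition state. The carbon with the two alkyl groups has a charge of -0.01 e on C9 at the reactant end of the path, then a charge of -0.04 e on C9 at the transition state.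

Where between reactant and product does this structure lie? The saddle point is central, and the path has a single stage.

How high is the climb to it, and where does the step end? The setting, unless another is named: electronic energy with zero-point energy, ωB97X-D/def2-TZVP//B3LYP-D3(BJ)/def2-SVP, the gas phase; a barrier is measured from the reactant at its lowest located minimum. The calculation gives the step a barrier of 29.1 kcal/mol at ωB97X-D/def2-TZVP//B3LYP-D3(BJ)/def2-SVP in the gas phase, in electronic energy with zero-point energy, above the reactant at its lowest located minimum. The step ends, at the open-chain product `C/C(=C\C=C=O)CC(C)C`, with a reaction energy of -6.4 kcal/mol at ωB97X-D/def2-TZVP//B3LYP-D3(BJ)/def2-SVP in the gas phase, in electronic energy with zero-point energy, between the reactant and the product, each at its lowest located minimum.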